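Question: for the step drawn below, how high is the barrier, how long are the two breaking bonds at the transition state, and what does that transition state look like?

What the forecaster could see was the drawn structures and the bonds that change; what it could not see was any number of the calculation. The step as drawn is `C[C@@H]1[C@@H](C=O)[C@H:3]2[CH:1]=[N:7][C@:5]1(c1ccccc1)[N:6]=[N:8]2>>C[C@@H]1[C@@H](C=O)[CH:3]=[CH:1][N:7]=[C:5]1c1ccccc1.[N:8]#[N:6]`. The step drawn here, read from left to right, is a retro-Diels-Alder loss of dinitrogen from the bicyclic adduct of an azine and an alkene.

The reactant is bicyclic, with C5 and C3 as its bridgeheads and three bridges of two atoms each between them. One bridge is the pair N6 and N8, joined by a double bond. A second bridge is the pair N7 and C1, again joined by a double bond, with N7 on C5 and C1 on C3. The third bridge consists of two saturated carbons: the one on C5 bears the methyl group and the one on C3 bears the aldehyde group. C5 also carries the phenyl group, and C3 carries a hydrogen. Reading across the arrow, C5-N6 and N8-C3 break, and N6 and N8 leave as dinitrogen. C5-N7 rises to a double bond and C3-C1 rises to a double bond, while C1-N7 drops to a single bond. What remains is a single six-membered ring with the phenyl, methyl and aldehyde groups still in place.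

The forecaster reasoned that the two bonds would break at once. The forecaster reasoned that the triple bond forming between N6 and N8 would drive the step strongly, and that the conjugation gained in the product would add to that drive. It expected the products to lie far below the reactant. It concluded that the transition state should resemble the reactant more than the products, and that both bonds should be stretched only moderately. The two breaking bonds were not expected to be equivalent. The forecaster argued that C5 would ease the break of its bond through the phenyl ring and the lone pair of N7. It thought that C3 would get smaller help from delocalisation into the neighbouring carbon-nitrogen double bond, so N8-C3 should stretch less than C5-N6. The forecaster concluded with one figure for the barrier and one distance for each breaking bond, and it judged the transition state to be early.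

Turning to the calculation, what follows is electronic energy at ωB97M-V/def2-TZVP on geometries from B3LYP-D3(BJ)/def2-SVP in the gas phase wherever nothing else is named, with each barrier counted from the reactant at its lowest located minimum. The climb to the transition state comes out as a barrier of 11.4 kcal/mol in electronic energy above the reactant at its lowest located minimum at ωB97M-V/def2-TZVP//B3LYP-D3(BJ)/def2-SVP in the gas phase. The blind forecast of 21.0 kcal/mol for the barrier in electronic energy above the reactant at its lowest located minimum at ωB97M-V/def2-TZVP//B3LYP-D3(BJ)/def2-SVP in the gas phase came out 9.6 kcal/mol too high. For the step as drawn the calculation gives a reaction energy of -36.9 kcal/mol in electronic energy between the separate, relaxed molecules of the two sides at ωB97M-V/def2-TZVP//B3LYP-D3(BJ)/def2-SVP in the gas phase.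

Next comes the geometry of the two breaking bonds. The path opens with C5-N6 at 1.51 Å at the reactant end of the path and N8-C3 at 1.51 Å. The optimised transition state has C5-N6 at 1.80 Å at the transition state. The forecast of 2.20 Å for C5-N6 came out 0.40 Å too long. Across the ring, the same structure has N8-C3 at 1.83 Å. The forecast of 2.05 Å for N8-C3 came out 0.22 Å too long. C5-N6 at the transition state, 1.80 Å, and N8-C3, 1.83 Å, are about the same.

How far have the bonds come by that point? For this question, charges are IAO charges and bond orders are Wiberg bond orders in the IAO basis, at B3LYP-D3(BJ)/def2-SVP. The two breaking bonds stand as C5-N6 with a bond order of 0.57 at the transition state and N8-C3 with a bond order of 0.57. The ring bonds that change their order show C5-N7 with a bond order of 1.23, C3-C1 with a bond order of 1.23 and C1-N7 with a bond order of 1.61. The nitrogen pair has N6-N8 with a bond order of 2.33. In terms of progress, C5-N6 has covered 38% of the way to its product bond order, and N8-C3 has covered 39% of the way to its product bond order. The two breaking bonds have made 38% of their change in bond order on average. Comparing the two, N8-C3 and C5-N6 are about equally far along at the transition state, with a synchronicity of 0.99 at the transition state. As for their timing, along the path N8-C3 and C5-N6 change together, and along the path the bonds change in one stage. The last question is the look of the transition state: the blind forecast that the transition state would be early holds: this is an early transition state.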